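`[Au+:3]<-1(<-[P:2](C(C)(C)C)(C(C)(C)C)C)<-[C:7](#[C:1]1C)c1c(c(NC(=[O:6])c2ccc(CSc3ncccc3)cc2)ccc1)[NH2:4]`

On both sides of the step the benzene ring carries its amide arm, that arm ends in a pyridyl sulfide tail, the methyl group stays on C1, and P2 stays on Au3. The step is drawn here: `[Au+:3]<-1(<-[P:2](C(C)(C)C)(C(C)(C)C)C)<-[C:7](#[C:1]1C)c1c(c(NC(=[O:6])c2ccc(CSc3ncccc3)cc2)ccc1)[NH2:4]>>[Au:3]([C:7]1c2cccc(NC(=[O:6])c3ccc(cc3)CSc3ncccc3)c2[NH2+:4][C:1]=1C)<-[P:2](C)(C(C)(C)C)C(C)(C)C`. The step is the attack of an ortho heteroatom on an aryl alkyne bound to gold. At the start Au3 holds di-tert-butylmethylphosphine, and the same gold holds the alkyne C7-C1 side-on. Behind both energies and geometries stands the neural network potential OrbMol v2. The alkyne sits on the benzene ring through C7, and the amine N4, which carries H4, sits on the neighbouring ring carbon, flanked on its other side by the carbon that bears the amide nitrogen. By the drawing, C1-N4 forms while Au3-C1 breaks, and the ring fused to the benzene ring in the product form is an indole frame holding N4, C1 and C7, with gold on C7. The drawing places the positive charge on Au3 at the start and on N4 at the end. The complex is a singly charged cation, computed without a counterion.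

How far does N4 stand from C1 at the saddle, and how does gold shift its hold along the alkyne? C1-N4 goes from 2.40 Å at the saddle point to 1.50 Å in the product form. In the reactant form Au3-C1 is 2.31 Å, at the saddle point 2.64 Å, in the product form 3.06 Å, and Au3-C7 is 2.30 Å in the reactant form, 2.12 Å in the transition state and 2.06 Å in the product form. The angle Au3-C7-C1 is 75° in the reactant form, 100° in the transition state and 127° in the product form, and the angle P2-Au3-C7 moves from 174° at the saddle point to 179° in the product form. Au3-P2 moves from 2.30 Å in the reactant form to 2.31 Å at the transition state and to 2.33 Å in the product form. What becomes of the alkyne itself? C7-C1 goes from 1.23 Å in the reactant form to 1.25 Å at the saddle point and to 1.34 Å in the product form. Does H4 on N4 stay in contact with the amide oxygen O6 along the way? The contact H4···O6 comes to 1.9 Å at the saddle point, against 2.0 Å in the reactant form and 1.7 Å in the product form.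

What does the passage cost, and where does it end? OrbMol v2 was fitted to ωB97M-V/def2-TZVPD, and a small network trained at that level on similar steps corrected its electronic energies. Zero-point energy is left out of the electronic energies. Gas-phase electronic energy is meant, counted from the starting form. The step asks for a climb of 17.3 kcal/mol to the saddle point. The barrier comes from one initial conformer. Counted from the start, the final form is 11.1 kcal/mol lower, and the product form faces a return barrier of 28.4 kcal/mol.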